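`[CH:3]#[CH:2].c1coc([S:7][OH:8])c1>>c1coc([S@@:7]([CH:2]=[CH2:3])=[O:8])c1`

`[CH:3]#[CH:2].c1cncc([S:7][OH:8])c1>>c1cncc([S@:7]([CH:2]=[CH2:3])=[O:8])c1`

As drawn, from left to right, either reaction is a syn addition of a sulfenic acid to an alkyne over five centres, giving the vinyl sulfoxide.

The alkyne is the same in both reactions: plain acetylene, with carbons C2 and C3. The working end of the acid is the same as well: a sulfur, S7, bonded to an oxygen, O8, that carries the hydrogen H8. In the 2-furyl member and the 3-pyridyl member alike, two bonds form and one breaks. O8-H8 breaks, H8 moves over to make C3-H8, and C2-S7 forms in the same step. C3-C2, a triple bond in the alkyne, ends up as a double bond. O8 stays on S7 as the sulfoxide oxygen, with S7-O8 going from a single to a double bond as drawn.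

The one thing a chemist would swap on the shelf is the ring. The 2-furyl member carries a five-membered ring holding one oxygen, and the 3-pyridyl member a six-membered ring holding one nitrogen. Either ring sits directly on S7, an atom that gains a bond. In the 2-furyl member, the ring carbon bonded to S7 is also bonded to the ring oxygen. In the 3-pyridyl member, one ring carbon stands between that carbon and the ring nitrogen.

Each product is a vinyl sulfoxide: S7 carries the ring, O8 and the vinyl group, with C2 bonded to S7 and C3 as the methylene end.

Either member's barrier starts from the separated molecules; a gap is called only where it is larger than 1.0 kcal/mol; the barriers are given at B3LYP-D3(BJ)/def2-SVP, in the gas phase, all of them; no structure is optimised anew for the other kind of energy: geometries and harmonic frequencies are those of B3LYP-D3(BJ)/def2-SVP; the free energies are for 298.15 K, each molecule taken as an ideal gas at 1 atm; two freely moving molecules have become one body at the saddle point, which trades translation and rotation for vibration, and the free energy counts this trade where the electronic energy does not.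

The 2-furyl member comes to a barrier of 12.0 kcal/mol in electronic energy, the 3-pyridyl member to one of 8.1 kcal/mol; the gap is 3.9 kcal/mol, and the lower barrier is the 3-pyridyl member's.

In free energy the calculation gives 20.3 kcal/mol for the 2-furyl member and 16.8 kcal/mol for the 3-pyridyl member; the gap is 3.5 kcal/mol, and the lower barrier is the 3-pyridyl member's.

Between electronic energy and free energy the two barriers move by +8.3 kcal/mol (the 2-furyl member) and +8.7 kcal/mol (the 3-pyridyl member); with its sign, as the 3-pyridyl member's barrier less the 2-furyl member's, the gap reads -3.9 kcal/mol and then -3.5 kcal/mol: a move of 0.4 kcal/mol.

Across 274 counted pairs of 197 reactions in this class, the sizes of the moves have these medians: 10.3 kcal/mol for a barrier, 0.3 kcal/mol for a gap; for eight of ten gaps the move is 0.7 kcal/mol or less; of the 119 pairs whose gap is called in electronic energy, the order in free energy is the same in 101, the reverse in none and too close to call in 18; the count takes in this pair too.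

For a further pair of this class, the gap in free energy is usually found within 0.7 kcal/mol of the gap in electronic energy; a single barrier is another matter: its median move, 10.3 kcal/mol, is at least twice the gap's, 0.3 kcal/mol; these numbers leave aside how near the harmonic treatment comes to the truth.

For this pair the gap's move is 0.4 kcal/mol: within the 0.7 kcal/mol that covers eight cases of ten; the order of the two holds, with the 3-pyridyl member the lower in electronic energy as in free energy.

How often such an estimate holds was counted on some computed cases of the class; for further cases it may hold less often.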